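The first reactant, `C/[N+:1]([CH2-:6])=[CH:4]/C#N`, has a positively charged nitrogen N1 that carries three things: a methyl group, the methylene carbon C6 with its formal negative charge, and C4, drawn with a double bond to N1. C4 bears one hydrogen and a cyano group. The second reactant, `FC(F)(F)[CH:5]=[CH2:8]`, is an alkene. Its inner carbon C5 carries a trifluoromethyl group, and its outer carbon C8 is a plain methylene end.

The product, `C[N:1]1[CH2:6][CH2:8][C@H:5](C(F)(F)F)[C@H:4]1C#N`, is a saturated ring of five atoms in which nitrogen still holds its methyl group. Reading round the ring, C4 is now joined to C5, and C6 is joined to C8. So the carbon with the cyano group and the carbon with the trifluoromethyl group end up as neighbours, each a stereocentre. C4-C5 forms and C6-C8 forms. The alkene bond C5-C8 drops to a single bond, and so does N1-C4. The formal charges on N1 and C6 are gone in the product. The calculated transition state has the endo shape.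

What remains open from the drawing? How many stages does the path have? Where on it does the transition state lie, and how high is it? How long are the two new bonds at a point near the middle of the path, and how long near its end?

Some conventions are needed for the answers. For every energy below, barriers are counted from the complex of the two partners; unless something else is named they are given in electronic energy, in the gas phase, at B3LYP-D3(BJ)/def2-SVP. For the progress of the bonds, by bond order is meant the Wiberg bond order in the IAO basis, by charge the IAO charge.

On the number of stages the computed path is plain: the path has a single stage.

Where is the top of that stage? In the calculation the transition state lies at 34% of the stretch of the path in which the bonds change, and judged by how far the bond changes have come, the transition state is early.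

How high is it? The climb to the saddle point comes out as a barrier of 3.9 kcal/mol in electronic energy above the complex of the two partners at B3LYP-D3(BJ)/def2-SVP in the gas phase. A single-point energy on the same geometry gives a barrier of 5.6 kcal/mol in electronic energy above the complex of the two partners at ωB97M-V/def2-TZVP//B3LYP-D3(BJ)/def2-SVP in the gas phase.

Now the path itself, beyond the saddle point. The things to look at are the two carbon-carbon distances between the partners, one at the cyano-bearing carbon and one at the methylene carbon of the first reactant, and the energy that goes with them. Near the middle, at 51% of the stretch of the path in which the bonds change the electronic energy at B3LYP-D3(BJ)/def2-SVP in the gas phase is 0.7 kcal/mol above the complex of the two partners, with C4-C5 at 2.38 Å (bond order 0.38), C6-C8 at 2.08 Å (0.57).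

When does each new bond reach its own midpoint? For the bond at the methylene ends, C6-C8 is half changed at 47% of the stretch of the path in which the bonds change. For the bond between the two substituted carbons, C4-C5 is half changed at 60% of that stretch.

What is left to look at is the product end of the path. There the ring is drawn as closed, and the question is what lengths and bond orders the two new bonds have and where the energy stands. The optimised path shows that at 99% of the stretch of the path in which the bonds change the electronic energy at B3LYP-D3(BJ)/def2-SVP in the gas phase is 37.9 kcal/mol below the complex of the two partners, with C4-C5 at 1.74 Å (bond order 0.85), C6-C8 at 1.57 Å (0.97).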